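`COC(=O)[C:1]1=[CH:3][CH:9]=[CH:6]C1.c1coc(C[CH:2]=[O:5])n1`

Question: how far does the barrier of the step below differ from one level of theory to another while the optimised structures stay as they are?

Six atoms make up the ring of the reacting atoms at the saddle point: C1, C3, C9, C6, O5 and C2. The step as drawn is `COC(=O)[C:1]1=[CH:3][CH:9]=[CH:6]C1.c1coc(C[CH:2]=[O:5])n1>>COC(=O)[C@:1]12C[C@H:6]([CH:9]=[CH:3]1)[O:5][C@@H:2]2Cc1ncco1`. The step drawn here, read from left to right, is a hetero-Diels-Alder reaction of a diene with a heterodienophile.

C1, C3, C9 and C6 lie in the five-membered ring of `COC(=O)[C:1]1=[CH:3][CH:9]=[CH:6]C1`, where a methylene group links C6 back to C1 and an ester group stands on C1. The aldehyde `[O:5]=[CH:2]Cc1ncco1` supplies C2 and O5 as its carbonyl carbon and oxygen, and C2 also bears a methylene group leading to a five-membered ring with oxygen and nitrogen. C1-C2 and C6-O5 are the two new bonds. C2-O5, C1-C3 and C9-C6 each drop to a single bond, and C3-C9 rises to a double bond. The saddle point is endo, with the ester carbonyl group s-cis to the reacting double bond beside it; the saddle point and the minima on both sides were optimised at B3LYP-D3(BJ)/def2-SVP in the gas phase.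

How high is the barrier there, and what is the reaction energy? What does each further level give as a single point on those structures?

For the energies, unless something else is named, an energy here is an electronic energy at B3LYP-D3(BJ)/def2-SVP in the gas phase and a barrier is counted from the separated molecules. The calculation gives a barrier that comes to 13.1 kcal/mol above the separated molecules, in electronic energy at B3LYP-D3(BJ)/def2-SVP in the gas phase. Across the step stands a reaction energy of -9.8 kcal/mol between the separate, relaxed molecules of the two sides, in electronic energy at B3LYP-D3(BJ)/def2-SVP in the gas phase.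

The next level differs from the geometry's own in its basis set alone. Its single point yields a barrier that comes to 12.4 kcal/mol above the separated molecules, in electronic energy at B3LYP-D3(BJ)/6-31G(d)//B3LYP-D3(BJ)/def2-SVP in the gas phase. For the two sides it has a reaction energy of -10.4 kcal/mol between the separate, relaxed molecules of the two sides, in electronic energy at B3LYP-D3(BJ)/6-31G(d)//B3LYP-D3(BJ)/def2-SVP in the gas phase. Set against B3LYP-D3(BJ)/def2-SVP, B3LYP-D3(BJ)/6-31G(d)//B3LYP-D3(BJ)/def2-SVP moves the barrier, counted from the separated molecules, by 0.7 kcal/mol: the two values count as about the same; both barriers are in electronic energy in the gas phase.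

Two pairs of levels remain, each pair sharing one functional over two basis sets. The first pair opens on the basis set of the geometry's level. The step there shows a barrier that comes to 10.3 kcal/mol above the separated molecules, in electronic energy at PBE0-D3(BJ)/def2-SVP//B3LYP-D3(BJ)/def2-SVP in the gas phase. Its two sides stand at a reaction energy of -17.8 kcal/mol between the separate, relaxed molecules of the two sides, in electronic energy at PBE0-D3(BJ)/def2-SVP//B3LYP-D3(BJ)/def2-SVP in the gas phase. Set against B3LYP-D3(BJ)/def2-SVP, PBE0-D3(BJ)/def2-SVP//B3LYP-D3(BJ)/def2-SVP lowers the barrier, counted from the separated molecules, by 2.8 kcal/mol; both barriers are in electronic energy in the gas phase.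

Then comes the second member of this pair. The single point there comes out as a barrier that comes to 14.7 kcal/mol above the separated molecules, in electronic energy at PBE0-D3(BJ)/def2-TZVP//B3LYP-D3(BJ)/def2-SVP in the gas phase. The two sides are then set apart by a reaction energy of -12.2 kcal/mol between the separate, relaxed molecules of the two sides, in electronic energy at PBE0-D3(BJ)/def2-TZVP//B3LYP-D3(BJ)/def2-SVP in the gas phase. Set against B3LYP-D3(BJ)/def2-SVP, PBE0-D3(BJ)/def2-TZVP//B3LYP-D3(BJ)/def2-SVP raises the barrier, counted from the separated molecules, by 1.6 kcal/mol; both barriers are in electronic energy in the gas phase.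

The last pair opens, again, on the basis set of the geometry's level. This single point delivers a barrier that comes to 15.2 kcal/mol above the separated molecules, in electronic energy at ωB97X-D/def2-SVP//B3LYP-D3(BJ)/def2-SVP in the gas phase. Between the two sides lies a reaction energy of -15.1 kcal/mol between the separate, relaxed molecules of the two sides, in electronic energy at ωB97X-D/def2-SVP//B3LYP-D3(BJ)/def2-SVP in the gas phase. Set against B3LYP-D3(BJ)/def2-SVP, ωB97X-D/def2-SVP//B3LYP-D3(BJ)/def2-SVP raises the barrier, counted from the separated molecules, by 2.1 kcal/mol; both barriers are in electronic energy in the gas phase.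

That leaves the second member of the last pair. The answer for the saddle point is a barrier that comes to 18.1 kcal/mol above the separated molecules, in electronic energy at ωB97X-D/6-311+G(d,p)//B3LYP-D3(BJ)/def2-SVP in the gas phase. The step as a whole comes to a reaction energy of -10.4 kcal/mol between the separate, relaxed molecules of the two sides, in electronic energy at ωB97X-D/6-311+G(d,p)//B3LYP-D3(BJ)/def2-SVP in the gas phase. Set against B3LYP-D3(BJ)/def2-SVP, ωB97X-D/6-311+G(d,p)//B3LYP-D3(BJ)/def2-SVP raises the barrier, counted from the separated molecules, by 5.0 kcal/mol; both barriers are in electronic energy in the gas phase.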